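The reactant `OC/[CH:6]=[CH:4]/COC/[CH:3]=[CH:7]/[CH:9]=[CH2:8]` is a single open chain. At one end stands a diene made of C3, C7, C9 and C8: C8 is an unsubstituted methylene terminus, while C3 carries a methylene group that leads to the ether oxygen. On the other side of that oxygen a second methylene group is attached to C4, one carbon of a disubstituted alkene whose other carbon, C6, bears a hydroxymethyl group. A tether of three atoms, carbon, oxygen, carbon, therefore joins C3 to C4. In the product `OC[C@@H:6]1[CH2:8][CH:9]=[CH:7][C@@H:3]2COC[C@H:4]21` two bonds have been made. C3-C4 forms, and C8-C6 forms. The first of these, with the tether, gives a five-membered cyclic ether, and the two new bonds give a six-membered carbocycle fused to it. Inside the carbocycle C9-C7 rises to a double bond, whereas C8-C9, C7-C3 and C6-C4 each drop to a single bond. The shape of the transition state studied here is the trans one.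

What would one expect from the structures alone? The forecaster reasoned that the oxygen atoms stand one atom away from the reacting carbons and would polarise the event only weakly. It therefore expected the cycloaddition to pass over one barrier in one stage. The forecaster thought that the short tether would pull C3 and C4 toward each other, so that C3-C4 should change before C8-C6. The forecaster argued that the trans-fused route would twist the tether and that an alkene lacking polar groups on its reacting carbons should give a barrier in the range of thermal cycloadditions of plain dienes. It expected the transition state to be central in terms of bond changes.

Two conventions are needed for following the path: unless something else is named, an energy here is an electronic energy at B3LYP-D3(BJ)/def2-SVP in the gas phase, and a barrier is counted from the minimum at the reactant end of the path. Further, by bond order is meant the Wiberg bond order in the IAO basis, by charge the IAO charge. The place to look at the start is the pair of gaps that are to be closed: at 2% of the stretch of the path in which the bonds change the electronic energy at B3LYP-D3(BJ)/def2-SVP in the gas phase is 11.8 kcal/mol above the minimum at the reactant end of the path, with C8-C6 at 2.85 Å (bond order 0.05), C3-C4 at 2.57 Å (0.06). What to watch next is the same two contacts near the top of the profile. There, at 51% of that stretch the energy is 20.7 kcal/mol, with C8-C6 at 2.28 Å (bond order 0.43), C3-C4 at 2.10 Å (0.45). Where does the summit itself lie? The transition state comes at 45% of the stretch of the path in which the bonds change. On its position, the blind forecast that the transition state would be central does not hold: judged by how far the bond changes have come, the transition state is early. The number of stages comes next: the forecast that the path would run in one stage holds: the path has a single stage. For the two new bonds the calculation locates the midpoint of each: C8-C6 reaches half of its change at 55% of the stretch of the path in which the bonds change, and C3-C4 reaches half of its change at 53% of that stretch. As for their sequence, the blind forecast that C3-C4 would change before C8-C6 along the path stays open: the calculation does not settle it. How high is the summit? The path has a barrier of 21.4 kcal/mol in electronic energy above the minimum at the reactant end of the path at B3LYP-D3(BJ)/def2-SVP in the gas phase. A single-point energy on the same geometries yields a barrier of 25.7 kcal/mol in electronic energy above the minimum at the reactant end of the path at ωB97M-V/def2-TZVP//B3LYP-D3(BJ)/def2-SVP in the gas phase. The blind forecast of 27.0 kcal/mol for the barrier in electronic energy above the minimum at the reactant end of the path at B3LYP-D3(BJ)/def2-SVP in the gas phase came out 5.6 kcal/mol too high.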